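`CC[C:4](=O)[C:7](C)(N)[CH3:6]`

The ring in which the bonds change has four atoms at the saddle point, C4, C7, C6 and H6, and they belong to this reaction: `CC[C:4](=O)[C:7](C)(N)[CH3:6]>>C[C:7](N)=[CH2:6].CC[CH:4]=O`. A carbon-hydrogen bond forms, a carbon-carbon bond breaks, a carbon-hydrogen bond breaks and a carbon-carbon single bond becomes a double bond: this step and the other members of its class, steps that start from one molecule, taken from two public data sets and computed anew, share this pattern of bonds. The class takes in which changing bonds share an atom and leaves out all else in a structure; in size the members go up to 10 non-hydrogen atoms.

The starting molecule, `CC[C:4](=O)[C:7](C)([CH3:6])N`, is an amino ketone. Its carbonyl carbon, C4, bears an ethyl group and the carbonyl oxygen, and its remaining neighbour is C7. C7 is a quaternary carbon: it bears the amino group, a methyl group, C4 and C6. C6 is the carbon of a second methyl group, and H6 is one of its three hydrogens. H6 starts on C6 and ends on C4, two carbons that are both bonded to C7 in the starting molecule. C7 is the one atom that stands in both changing carbon-carbon bonds. C6-H6 breaks, C4-H6 forms, C7-C4 breaks and splits the molecule in two, and C7-C6 rises to a double bond. C4 now bears the former H6 in place of C7 and is the aldehyde carbon of propanal, `CCC=O`. C6 is a methylene end with two hydrogens, and C7, with its amino and methyl groups, is the other end of the double bond in the enamine `C=C(C)N`.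

Both barriers count from the minimum at the reactant end of the path, at B3LYP-D3(BJ)/def2-SVP in the gas phase, with geometries and harmonic frequencies of that level; in this class one molecule passes through the saddle point. The zero-point energy is the vibrational energy left at absolute zero; the saddle point's share less the starting point's is added to the electronic barrier. This step's barrier is 81.8 kcal/mol in electronic energy and 78.5 kcal/mol with zero-point energy: a correction of -3.3 kcal/mol. Counted over 270 of the class's steps, the correction has a median of -3.7 kcal/mol; the middle four fifths reach from -5.7 kcal/mol to -2.9 kcal/mol; the step told here lies inside that range. Taking 3.7 kcal/mol off the electronic barrier of each of these steps gave the one with zero-point energy to within 2.0 kcal/mol in at least four cases in five: the margin to keep. What the median correction gives here, 78.1 kcal/mol, misses the computed 78.5 kcal/mol by 0.4 kcal/mol: inside the margin.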